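Take a look at the step on the board, with labels on the reacting atoms: `CO[C:9]([CH:7]=[CH2:3])=[CH2:4].FC(F)[CH:2]=[O:8]>>CO[C:9]1=[CH:7][CH2:3][C@@H:2](C(F)F)[O:8][CH2:4]1`. The forecaster reasoned from the structures alone that the methoxy group on C9 would push electron density through the four carbons of the chain. The step drawn here, read from left to right, is a hetero-Diels-Alder reaction of a diene with a heterodienophile. Partner A is `[CH2:3]=[CH:7][C:9](=[CH2:4])OC`, which bears C3, C4, C7 and C9, and partner B is `[O:8]=[CH:2]C(F)F`, which bears C2 and O8.

What can you read off the drawing before any computing starts? The bonds C3-C2 and C4-O8 form, and a six-membered ring closes. C3-C7, C9-C4 and C2-O8 each drop to a single bond, and C7-C9 rises to a double bond. The methoxy group stays on C9, and the difluoromethyl group stays on C2. That much is plain drawing, and you can check it atom by atom.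

Now put yourself in the forecaster's chair, with no energies to hand. How high would the barrier be? The forecaster reasoned that the difluoromethyl group would pull density from the carbonyl carbon C2 and that the pair would be well matched. The forecaster judged the match less than ideal because O8 would land on the terminus next to C9. That orientation should cost a somewhat higher barrier than the best one would give.

What would the transition state look like? The forecaster expected C2 to be the electrophilic site. It reasoned that carbon-carbon bond formation would lead. C4-O8 was expected to lag and stay considerably longer than C3-C2. The forecaster concluded that an exothermic ring closure with strong polarization would put the transition state early, with both new bonds still long.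

Now to the calculation: unless the sentence names something else, read every energy as electronic energy at ωB97M-V/def2-TZVP on geometries from B3LYP-D3(BJ)/def2-SVP in the gas phase and every barrier as measured from the separated molecules. How high is the barrier, then? A first figure is a 17.0 kcal/mol barrier in electronic energy above the separated molecules at B3LYP-D3(BJ)/def2-SVP in the gas phase. Next comes a 24.2 kcal/mol barrier in electronic energy above the separated molecules at ωB97M-V/def2-TZVP//B3LYP-D3(BJ)/def2-SVP in the gas phase. The blind forecast of 19.0 kcal/mol for the barrier in electronic energy above the separated molecules at ωB97M-V/def2-TZVP//B3LYP-D3(BJ)/def2-SVP in the gas phase came out 5.2 kcal/mol too low. Across the whole step you get a reaction energy that comes to -33.4 kcal/mol in electronic energy between the separate, relaxed molecules of the two sides at ωB97M-V/def2-TZVP//B3LYP-D3(BJ)/def2-SVP in the gas phase.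

What does the climb pay for? Bending each partner into shape has its price: the electronic distortion energy of partner A at B3LYP-D3(BJ)/def2-SVP in the gas phase, 25.0 kcal/mol, is larger than that of partner B, 16.6 kcal/mol. Against that stands an electronic interaction energy of -24.7 kcal/mol between the two distorted partners at the transition state at B3LYP-D3(BJ)/def2-SVP in the gas phase.

One convention comes in here: bond orders are Wiberg bond orders in the IAO basis and charges are IAO charges, at B3LYP-D3(BJ)/def2-SVP. Which way does charge move? Start with the orbitals: the gap from the HOMO of partner A to the LUMO of partner B at B3LYP-D3(BJ)/def2-SVP, 4.2 eV, is smaller than the gap from the HOMO of partner B to the LUMO of partner A at B3LYP-D3(BJ)/def2-SVP, 7.1 eV. Partner A has given up 0.28 e of charge at the transition state, and partner B has taken up 0.28 e of charge at the transition state.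

Turn now to the geometry of the saddle point, one new bond at a time. The optimised structure has a C3-C2 distance of 2.01 Å at the transition state. The forecast of 2.05 Å for C3-C2 came out 0.04 Å too long, which counts as a hit. The second forming bond comes in with a C4-O8 distance of 2.09 Å. The forecast of 2.45 Å for C4-O8 came out 0.36 Å too long. For a yardstick, look at the finished ring, which has a C3-C2 distance of 1.54 Å at the product end of the path and a C4-O8 distance of 1.42 Å.

How far have the bonds come? The new bonds carry a bond order of 0.49 for C3-C2 at the transition state and a bond order of 0.33 for C4-O8. C3-C2 has covered 49% of the way to its product bond order, and C4-O8 has covered 34% of the way to its product bond order. The two forming bonds have made 42% of their change in bond order on average. In the old framework you find a bond order of 1.41 for C3-C7, a bond order of 1.42 for C9-C4 and a bond order of 1.44 for C2-O8. The central link of the chain carries a bond order of 1.34 for C7-C9. Alongside these stands a synchronicity of 0.82 at the transition state. Along the path the bonds change in one stage. The blind forecast that the transition state would be early does not hold: the saddle point is central.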